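Which bonds have to be made and broken in `C[SiH:5](C)[CH2:4][C:3](c1ccc(OC(F)(F)F)cc1)=[O:7]>>C[SiH:5](C)[O:7][C:3](c1ccc(OC(F)(F)F)cc1)=[CH2:4]`? Si5-O7 forms and Si5-C4 breaks. Those two are the bonds drawn as made and lost. Between them lie two bonds that stay in place and change their order: C4-C3 rises to a double bond, and C3-O7 drops to a single bond.

As drawn, from left to right, this step is a 1,3-shift of a silyl group from carbon to oxygen.

What is the reactant? The molecule `C[SiH:5](C)[CH2:4][C:3](=[O:7])c1ccc(OC(F)(F)F)cc1` is an aryl ketone. Its carbonyl carbon C3 holds O7 by a double bond, and C3 carries a benzene ring on one side and the methylene carbon C4 on the other. C4 bears two hydrogens and Si5. Si5 bears two methyl groups and one hydrogen. Read along the chain, the reacting atoms run Si5, C4, C3, O7, with silicon at one end and oxygen at the other. As drawn, these two end atoms share no bond.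

What is the product? The molecule `[CH2:4]=[C:3]([O:7][SiH:5](C)C)c1ccc(OC(F)(F)F)cc1` is a silyl enol ether. Si5 is bonded to O7, and O7 is bonded to C3 by a single bond. C3 and C4 are joined by a double bond, and C4 is a methylene end that bears two hydrogens and no silicon.

Which neighbours does each reacting atom keep? Si5 keeps its two methyl groups and its hydrogen on both sides of the arrow. C4 keeps its two hydrogens and C3. C3 keeps C4, O7 and the benzene ring. O7 keeps C3 and, in the product, has Si5 as its second neighbour.

What else sits on or next to the reacting atoms? The one substituent beyond the silyl group is the aryl group on C3. That benzene ring holds a trifluoromethoxy group at the position para to C3. Neither the ring nor the trifluoromethoxy group has a bond that changes as drawn. All four bonds that change lie along the chain from Si5 to O7.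

At B3LYP-D3(BJ)/def2-SVP in the gas phase: electronic energies, counted from the minimum at the reactant end of the path; a bond's progress is the share made of its change in Wiberg bond order between the path's two ends. The barrier comes to 30.9 kcal/mol, the reaction energy to -7.2 kcal/mol. The saddle point has Si5-O7 at 1.96 Å (bond order 0.43) and Si5-C4 at 2.26 Å (bond order 0.40).

There the two forming and breaking bonds have come 55% of their way on the mean; in its class, 56 steps computed alike, the median is 54% and eight of ten lie between 52% and 55%: this step lies at the upper edge of that span, within a point of its end. Cut in two at their median reaction energy, -7.7 kcal/mol, these steps stand so: the more downhill half has its saddle points at a median of 54%, the other half at 54%: within a point of each other: in this class the two halves do not part; this step is of the less downhill half. Its class beside two others computed alike, in the order of their median reaction energies; each gives that median and the median of how far the bonds have come at the saddle points: a 1,3-dipolar cycloaddition of a nitrile sulfide to an alkene, 662 steps: -34.8 kcal/mol, 27%; this step's class, 56 steps: -7.7 kcal/mol, 54%; an electrocyclic ring opening of a cyclobutenone to a vinylketene, 697 steps: -1.1 kcal/mol, 59%. In this step's class the bonds have come within 2 points of the class's median in eight of ten or more of the steps: so much to allow for on a next step of the class. At the more reliable ωB97M-V/def2-TZVP the median reaction energy for the 1,3-dipolar cycloaddition of a nitrile sulfide to an alkene would be about -45 kcal/mol in place of -34.8 kcal/mol.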